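Which of the new bonds in this step has come further at the transition state? The step as drawn is `FC(F)(F)OC[C:5]#[CH:2].C[B:9](Cl)[Cl:8]>>C[B:9](Cl)/[C:5](COC(F)(F)F)=[CH:2]\[Cl:8]`. As drawn, from left to right, this step is a haloboration of an alkyne, boron and the halogen adding to one side over four centres. Partner A is `[CH:2]#[C:5]COC(F)(F)F`, which bears C2 and C5, and partner B is `C[B:9](Cl)[Cl:8]`, which bears Cl8 and B9.

Start with the drawing. C5 is the inner alkyne carbon and carries a methylene group, which leads through an oxygen to the trifluoromethyl group. C2 is the terminal alkyne carbon and bears one hydrogen. B9 carries a methyl group and two chlorines, and Cl8 is the chlorine that moves. C5-B9 and C2-Cl8 are new bonds, and B9-Cl8 breaks. C5-C2 is drawn triple in partner A and double in the product. All of this happens in the same step, and that leaves plenty to ask. Does boron take hold of C5 while Cl8 is still attached to boron? How far has Cl8 got on its way to C2? Which partner hands over electrons, and what does it cost to bend each partner into shape?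

The optimised transition state has lengths of 1.73 Å for C5-B9 and 2.44 Å for C2-Cl8 and 1.95 Å for B9-Cl8 at the transition state. For comparison, the two ends of the path have B9-Cl8 measuring 1.77 Å at the reactant end of the path, C5-B9 measuring 1.56 Å at the product end of the path and C2-Cl8 measuring 1.73 Å.

Lengths alone give no percentage for each bond, so bond orders come next. By bond order is meant the Wiberg bond order in the IAO basis, by charge the IAO charge, at B3LYP-D3(BJ)/def2-SVP. C5-B9 has covered 58% of the way to its product bond order at the transition state, C2-Cl8 has covered 23% of the way to its product bond order, and B9-Cl8 has covered 35% of the way to its product bond order. That brings us back to the opening question: at the transition state, C5-B9 is further along than C2-Cl8, and the bond order of C5-B9 at the transition state, 0.60, is larger than that of C2-Cl8, 0.24.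

Where between reactant and product does this point lie? On average the three forming and breaking bonds stand at 38% of their change in bond order at the transition state, and the transition state is early.

Now for the energies. The level is ωB97M-V/def2-TZVP//B3LYP-D3(BJ)/def2-SVP in the gas phase, the energies are given in free energy (harmonic, 1 atm) and a barrier is counted from the separated molecules, unless something else is named.

Which partner gives electrons? Partner A has given up 0.28 e of charge at the transition state, and partner B has taken up 0.28 e of charge at the transition state. On the alkyne end, C2 carries -0.19 e on C2 at the reactant end of the path, set beside 0.03 e on C2 at the transition state. The migrating atom, Cl8, carries -0.07 e on Cl8 at the reactant end of the path, set beside -0.17 e on Cl8 at the transition state. Which pairing of filled and empty orbitals lies closer? The gap from the HOMO of partner B to the LUMO of partner A at B3LYP-D3(BJ)/def2-SVP, 8.4 eV, is larger than the gap from the HOMO of partner A to the LUMO of partner B at B3LYP-D3(BJ)/def2-SVP, 6.9 eV.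

Next comes the price of bending the two molecules. The electronic distortion energy of partner B at B3LYP-D3(BJ)/def2-SVP in the gas phase, 25.5 kcal/mol, is larger than that of partner A, 13.3 kcal/mol. The full balance at the saddle point runs like this: the 13.3 kcal/mol of electronic energy to distort partner A, the 25.5 kcal/mol of electronic energy to distort partner B and the electronic interaction energy of -24.8 kcal/mol between them add up to the barrier of 14.0 kcal/mol in electronic energy above the separated molecules at B3LYP-D3(BJ)/def2-SVP in the gas phase.

How high is the climb once free energy is counted? The calculation puts it at a 31.6 kcal/mol barrier in free energy (harmonic, 1 atm) above the separated molecules at ωB97M-V/def2-TZVP//B3LYP-D3(BJ)/def2-SVP in the gas phase. And where does the step end? The computed answer is a reaction energy that comes to -2.7 kcal/mol in free energy (harmonic, 1 atm) between the separate, relaxed molecules of the two sides at ωB97M-V/def2-TZVP//B3LYP-D3(BJ)/def2-SVP in the gas phase.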